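The forecaster could see the structures, the bonds that change and the question asked, and it could see no number of the calculation. The reaction as drawn is `c1(c[n:4]cnc1)NC(Nc1c(ccc(C#N)c1)C(C)(C)C)=O.C[CH2:9][Br:5]>>CC(C)(c1ccc(cc1NC(Nc1cnc[n+:4]([CH2:9]C)c1)=O)C#N)C.[Br-:5]`.

In kind, the step is a substitution of halide by the ring nitrogen of a pyridine-type ring. N4-C9 forms and C9-Br5 breaks; the substrate gains an ethyl group at N4, and bromide leaves as an anion.

How high should the barrier be? The forecaster reasoned that two neutral partners must become a cation and an anion, with nothing around them to shelter the growing charges. It expected N4 to be a weak nucleophile. The forecaster argued that the second ring nitrogen would lower the energy of the lone pair. The urea nitrogen should give N4 only a weak push, and the large aryl urea should spread some of the positive charge. The forecaster assumed that the cyano and tert-butyl groups would have next to no effect. It reasoned that the methyl group on C9 would add a cost. It thought that a contact between a urea hydrogen and the bromine might be lost at the top and would add to the climb. From all this the forecaster inferred one figure for the free energy barrier.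

How far should the two bonds have changed at the transition state? The forecaster pictured a transition state close to an ion pair with much of the charge separation developed. It expected C9-Br5 to be strongly stretched. It expected N4-C9 to be fairly advanced.

How high is the barrier in the calculation? The zero is the complex of the two partners, in gas-phase free energy (1 atm, 298 K, low modes after Grimme), save where noted. The origin of both geometries and energies is the neural network potential OrbMol v2. The climb for this step comes out as a 37.2 kcal/mol barrier. The blind guess of 32.0 kcal/mol for the barrier lay 5.2 kcal/mol too low. The barrier belongs to a single starting conformer.

Which way has charge gone between the two partners? GFN2-xTB supplied both the charges and the Wiberg bond orders. The substrate has given up charge at the transition state, and the bromoethane has taken up charge at the saddle point.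

What of the new bond? The product side has N4-C9 at 1.47 Å at the end of the path. The saddle point has a bond order of 0.41 for N4-C9 at the saddle point and an N4-C9 distance of 1.91 Å in the transition structure. The forecast of 2.00 Å for N4-C9 turned out 0.09 Å too long.

And the bond that breaks? The reactant side has C9-Br5 measuring 1.96 Å at the path's reactant end. The computed saddle point shows a bond order of 0.45 for C9-Br5 in the transition structure and a C9-Br5 distance of 2.57 Å in the transition structure. The guess of 2.52 Å for C9-Br5 lay 0.05 Å too short. The potential approximates ωB97M-V in def2-TZVPD.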